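The reaction as drawn, `C[c:9]1[cH:3][cH:2]c(=O)o[cH:5]1.C1CC1[C:4]#[CH:7]>>C[C:9]1=[CH:3][C@@H:2]2C(=O)O[C@H:5]1[C:4](C1CC1)=[CH:7]2`, shows the groups on and next to its reacting atoms. As drawn, from left to right, this step is a Diels-Alder reaction of a 2-pyrone with an alkyne.

The left side holds two molecules. The pyrone `C[c:9]1[cH:3][cH:2]c(=O)o[cH:5]1` is a ring that contains an oxygen atom: the methyl group stands on C9, the carbonyl carbon lies between C2 and the ring oxygen, and that oxygen is also bonded to C5. C2, C3 and C5 each carry one hydrogen. In the alkyne `C1CC1[C:4]#[CH:7]`, C7 carries one hydrogen and C4 carries a cyclopropyl group. The right side holds one molecule, the bridged bicycle `C[C:9]1=[CH:3][C@@H:2]2C(=O)O[C@H:5]1[C:4](C1CC1)=[CH:7]2`, with C2 and C5 as its bridgeheads. Two bonds are new. C2-C7 forms, joining the ring carbon beside the carbonyl carbon to the hydrogen-bearing end of the alkyne. C5-C4 forms, joining the ring carbon beside the oxygen to the cyclopropyl-bearing end. No bond breaks outright. C2-C3 drops to a single bond, C9-C5 drops to a single bond, and C3-C9 rises to a double bond. C7-C4 is a triple bond in the alkyne and a double bond in the product.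

One set of geometries, optimised at B3LYP-D3(BJ)/def2-SVP, serves both levels; each reaction energy is taken between the separate, relaxed molecules of the two sides; all energies are electronic energies in the gas phase. The reaction energy of this step is -38.8 kcal/mol at B3LYP-D3(BJ)/def2-SVP, -32.1 kcal/mol at B3LYP-D3(BJ)/def2-TZVP: a shift of +6.7 kcal/mol. Within the class, over 389 counted steps, shifts run from +6.3 kcal/mol to +8.0 kcal/mol in eight cases of ten, with a median of +7.0 kcal/mol; this step is among those counted and lies inside that span. For a further step in this class, add 7.0 kcal/mol to the value at B3LYP-D3(BJ)/def2-SVP, and the result estimates that step's reaction energy at B3LYP-D3(BJ)/def2-TZVP; 1.0 kcal/mol is the margin, as far as that span reaches from the median; what the margin covers is the shift's spread among the counted steps, not the error of either level. Applied to this step, the rule turns -38.8 kcal/mol into -31.8 kcal/mol (plus 7.0 kcal/mol), where B3LYP-D3(BJ)/def2-TZVP gives -32.1 kcal/mol; the difference, 0.3 kcal/mol, is inside the margin. This step's reaction energy is better taken from ωB97M-V/def2-TZVP, which on the same geometries gives -41.0 kcal/mol.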